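`C=[C:6]=[CH:1][NH:3]C(C)[CH:7]=[O:2]`

Student: How much does the barrier of this ring closure move when I change the level of theory?

Tutor: Let us take the step itself before any energy. C7-C6 forms: C7 is the aldehyde carbon, C6 the middle carbon of the allene unit. Around that new bond the neighbours adjust. C7-O2 drops to a single bond, and O2 ends as an alkoxide oxygen with a formal negative charge. C1-C6 drops to a single bond. N3-C1 rises to a double bond, and N3 ends with a formal positive charge while it keeps its hydrogen. The open chain is `C=[C:6]=[CH:1][NH:3]C(C)[CH:7]=[O:2]`, and the closed product is `C=[C:6]1[C@H:7]([O-:2])[C@H](C)[NH+:3]=[CH:1]1`. The outer methylene end of the allene stays double-bonded to C6 in both drawings, and the carbon that bears the methyl group links N3 to C7. At the saddle point the reacting atoms form a ring of five atoms.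

The product carries two opposite formal charges that the reactant does not have. So there are things to ask. How high is the climb to the saddle point? Where does the product minimum lie relative to the reactant minimum? And how far does each answer move from one level to the next?

A convention comes before any number: unless something else is named, an energy here is an electronic energy at B3LYP-D3(BJ)/def2-SVP in the gas phase, and a barrier is counted from the minimum at the reactant end of the path. The saddle point and the minima on both sides were optimised there, and every other level is a single point on those geometries.

For the climb, the calculation gives the following: with the saddle point and the minima on both sides kept as optimised at B3LYP-D3(BJ)/def2-SVP, the barrier in electronic energy above the minimum at the reactant end of the path in the gas phase comes to 17.5 kcal/mol at B3LYP-D3(BJ)/def2-SVP, 21.4 kcal/mol at M06-2X/def2-TZVP and 20.7 kcal/mol at ωB97M-V/def2-TZVP.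

Now the two ends of the path. At the geometry's own level the calculation gives a reaction energy of 15.1 kcal/mol in electronic energy between the minima at the two ends of the path at B3LYP-D3(BJ)/def2-SVP in the gas phase. Next the calculation gives a reaction energy of 19.1 kcal/mol in electronic energy between the minima at the two ends of the path at M06-2X/def2-TZVP//B3LYP-D3(BJ)/def2-SVP in the gas phase. The third value the calculation gives is a reaction energy of 18.1 kcal/mol in electronic energy between the minima at the two ends of the path at ωB97M-V/def2-TZVP//B3LYP-D3(BJ)/def2-SVP in the gas phase.

That leaves your question, the shifts of the barrier, in the same order of levels. Set against B3LYP-D3(BJ)/def2-SVP, M06-2X/def2-TZVP//B3LYP-D3(BJ)/def2-SVP raises the barrier, counted from the minimum at the reactant end of the path, by 3.9 kcal/mol, both in electronic energy in the gas phase. Set against B3LYP-D3(BJ)/def2-SVP, ωB97M-V/def2-TZVP//B3LYP-D3(BJ)/def2-SVP raises the barrier, counted from the minimum at the reactant end of the path, by 3.2 kcal/mol, both in electronic energy in the gas phase.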